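The bonds to make and break are marked by atom labels in this reaction: `C1CC1[NH2+:1][BH3-:6].C/[N:9]=[CH:7]/C1CC1>>C1CC1[NH:1][BH2:6].C[NH:9][CH2:7]C1CC1`. As drawn, from left to right, this step is a transfer of two hydrogens from an amine borane to an imine. H1-N9 and H6-C7 are the two bonds to make, and H1-N1 and B6-H6 are the two to break. In the amine borane, N1 carries a cyclopropyl ring, two hydrogens, H1 among them, and B6, with a formal plus charge on N1 and a formal minus charge on B6. B6 holds three hydrogens, of which H6 is one. In the imine, N9 bears a methyl group and is double-bonded to C7, and C7 bears a cyclopropyl ring and one hydrogen. H1 passes from N1 to N9, and H6 passes from B6 to C7. C7-N9 drops to a single bond. The boron product has one hydrogen on N1 and two on B6, and neither atom carries a formal charge. In the amine product, N9 holds the methyl group, the former H1 and C7, and C7 holds the cyclopropyl ring and two hydrogens, the former H6 among them. All barriers rest on electronic energies from B3LYP-D3(BJ)/def2-SVP; the geometries are those optimised in the gas phase, and a solvent model enters by single-point energies on them; each barrier stands above the separated molecules. For this step the calculation gives a barrier of 7.0 kcal/mol in the gas phase and of 13.2 kcal/mol in a conductor-like polarizable continuum model of acetonitrile, a shift of +6.2 kcal/mol with the change of medium. In the class as counted, 117 steps, the median of the shifts is +9.4 kcal/mol, and +6.9 kcal/mol to +11.1 kcal/mol is the span of eight in ten; this step is one of the counted; it lies below that span. With a further step of the class in view, the barrier in the conductor-like model of acetonitrile is estimated as the one in the gas phase plus 9.4 kcal/mol; the margin that goes with the estimate is 2.5 kcal/mol, the farthest that the span runs from its median; that margin is on the change of medium alone. Taking this step as the case, 7.0 kcal/mol plus 9.4 kcal/mol is 16.4 kcal/mol, and the calculation in the conductor-like model of acetonitrile has 13.2 kcal/mol, and that leaves 3.2 kcal/mol, outside the margin; had nothing been added, 6.2 kcal/mol would lie between the two. On the same geometries the more reliable ωB97M-V/def2-TZVP gives this step a gas-phase barrier of 14.2 kcal/mol.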